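I look at the drawing first: `Clc1cccc([N+:10]#[C-:9])c1.C[c:8]1[n:11][n:6][c:4](C)[n:3][n:1]1>>C[C@:8]12/[C:9](=[N:10]\c3cccc(Cl)c3)[C@:4](C)([N:6]=[N:11]1)[N:3]=[N:1]2`. C9 is the terminal carbon of the isocyanide. N10 carries the aryl ring, and that ring has a chlorine meta to N10. C4 and C8 are the two ring carbons of the tetrazine, and each bears a methyl group. Two bonds form, C9-C8 and C9-C4, so C9 ends up bonded to both ring carbons. N1-N3 and N6-N11 rise to double bonds in the drawn product, and C9-N10 ends as a double bond.

The step drawn here, read from left to right, is a [4+1] cycloaddition of an isocyanide to a 1,2,4,5-tetrazine.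

What should this cost? The forecaster reasoned that the methyl groups would raise the barrier. It thought they would make C4 and C8 harder to reach and less electrophilic. The forecaster reasoned that the chlorine would make C9 a weaker nucleophile. The forecaster argued that the tetrazine would be a very good acceptor, and that this would hold the barrier down. The forecaster expected the new carbon-carbon bonds and the imine carbon to pay strongly. It thought the lost tetrazine ring and the compact cage would cost energy, and it concluded that the adduct should lie below the separated molecules.

Now I commit to numbers. The level is ωB97M-V/def2-TZVP//B3LYP-D3(BJ)/def2-SVP in the gas phase and the energies are given in electronic energy, unless something else is named; a barrier is counted from the separated molecules. The calculation finds a barrier of 17.9 kcal/mol in electronic energy above the separated molecules at ωB97M-V/def2-TZVP//B3LYP-D3(BJ)/def2-SVP in the gas phase. On the height of this climb, the blind forecast of 22.0 kcal/mol for the barrier in electronic energy above the separated molecules at ωB97M-V/def2-TZVP//B3LYP-D3(BJ)/def2-SVP in the gas phase was 4.1 kcal/mol too high.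

I move through the kinds of energy one at a time. Next comes a barrier of 18.6 kcal/mol in electronic energy with zero-point energy above the separated molecules at ωB97M-V/def2-TZVP//B3LYP-D3(BJ)/def2-SVP in the gas phase. I write down a barrier of 18.3 kcal/mol in enthalpy above the separated molecules at ωB97M-V/def2-TZVP//B3LYP-D3(BJ)/def2-SVP in the gas phase. Free energy is the next kind, and here I note a barrier of 30.2 kcal/mol in free energy (harmonic, 1 atm) above the separated molecules at ωB97M-V/def2-TZVP//B3LYP-D3(BJ)/def2-SVP in the gas phase. The low modes get their own treatment in a barrier of 31.9 kcal/mol in free energy (low modes after Grimme, 1 atm) above the separated molecules at ωB97M-V/def2-TZVP//B3LYP-D3(BJ)/def2-SVP in the gas phase.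

The standard state is the reference at which each species enters a free energy, and for dissolved molecules it is a fixed molar concentration. I switch to it and get a barrier of 28.3 kcal/mol in free energy (harmonic, 1 M) above the separated molecules at ωB97M-V/def2-TZVP//B3LYP-D3(BJ)/def2-SVP in the gas phase. The same switch with the low modes treated gives a barrier of 30.0 kcal/mol in free energy (low modes after Grimme, 1 M) above the separated molecules at ωB97M-V/def2-TZVP//B3LYP-D3(BJ)/def2-SVP in the gas phase.

Now I keep the geometries and change the method. With the saddle point and the minima on both sides kept as optimised at B3LYP-D3(BJ)/def2-SVP, the barrier in electronic energy above the separated molecules in the gas phase comes to 13.8 kcal/mol at B3LYP-D3(BJ)/def2-SVP, 18.4 kcal/mol at B3LYP/6-31G(d), 10.7 kcal/mol at PBE0-D3(BJ)/def2-TZVP, 16.8 kcal/mol at ωB97X-D/6-311+G(d,p) and 17.9 kcal/mol at ωB97M-V/def2-TZVP. I compare each method with the one behind the geometries. Take the first alternative: going from B3LYP-D3(BJ)/def2-SVP to B3LYP/6-31G(d)//B3LYP-D3(BJ)/def2-SVP, in electronic energy in the gas phase, raises the barrier, counted from the separated molecules, by 4.6 kcal/mol. Take the second: going from B3LYP-D3(BJ)/def2-SVP to PBE0-D3(BJ)/def2-TZVP//B3LYP-D3(BJ)/def2-SVP, in electronic energy in the gas phase, lowers the barrier, counted from the separated molecules, by 3.1 kcal/mol. Take the third: going from B3LYP-D3(BJ)/def2-SVP to ωB97X-D/6-311+G(d,p)//B3LYP-D3(BJ)/def2-SVP, in electronic energy in the gas phase, raises the barrier, counted from the separated molecules, by 3.0 kcal/mol.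

Where does the step lead? The path ends with a reaction energy of -3.7 kcal/mol in electronic energy between the minima at the two ends of the path at ωB97M-V/def2-TZVP//B3LYP-D3(BJ)/def2-SVP in the gas phase. I also note a reaction energy of 0.8 kcal/mol in electronic energy between the minima at the two ends of the path at B3LYP-D3(BJ)/def2-SVP in the gas phase. The two sides show a reaction energy of -9.8 kcal/mol in electronic energy between the separate, relaxed molecules of the two sides at ωB97M-V/def2-TZVP//B3LYP-D3(BJ)/def2-SVP in the gas phase. The blind forecast of -20.0 kcal/mol for the reaction energy in electronic energy between the separate, relaxed molecules of the two sides at ωB97M-V/def2-TZVP//B3LYP-D3(BJ)/def2-SVP in the gas phase was 10.2 kcal/mol too low.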